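`FC(F)[CH2:1][OH:3].C[C:6](C)=[N:8]c1cc(F)cc(F)c1>>FC(F)[CH:1]=[O:3].C[CH:6](C)[NH:8]c1cc(F)cc(F)c1`

`FC(F)[CH2:1][OH:3].CC[N:8]=[C:6](C)C>>FC(F)[CH:1]=[O:3].CC[NH:8][CH:6](C)C`

As drawn, from left to right, either reaction is an uncatalysed transfer of two hydrogens from an alcohol to an imine.

The single change between the two structures is the group on N8. The 3,5-difluorophenyl member has a benzene ring there, with two fluorines on the ring positions meta to N8; the ethyl member has a plain ethyl group. Everything else on the bench drawing is shared. The alcohol is a difluoroethanol: C1 carries the oxygen O3 and the hydrogen H1, O3 carries H3, and the carbon next to C1 carries the two fluorines. The imine has a double bond between N8 and C6, and C6 carries two methyl groups.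

In both reactions two bonds form, H1-C6 and H3-N8, and two bonds break, H1-C1 and O3-H3. C1-O3 rises to a double bond, and C6-N8 drops to a single bond. The changed group sits directly on N8, an atom that takes on a new bond, and C6 is the neighbour of N8 on the other side.

The alcohol ends up as an aldehyde, with C1 as the carbonyl carbon and the two fluorines on the carbon beside it. The imine ends up as an amine with a hydrogen on N8 and an isopropyl group built around C6. That amine keeps the aryl ring on N8 in the 3,5-difluorophenyl member and the ethyl group on N8 in the ethyl member.

Electronic energy and the level B3LYP-D3(BJ)/def2-SVP apply to every barrier here; the two barriers have the same kind of zero: the separated molecules; no structure is optimised anew in the solvent model: the geometries are the gas-phase ones; a gap is called only where it is larger than 1.0 kcal/mol.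

The 3,5-difluorophenyl member comes to a barrier of 16.8 kcal/mol in the gas phase, the ethyl member to one of 13.3 kcal/mol; the gap is 3.5 kcal/mol, and the lower barrier is the ethyl member's.

For the 3,5-difluorophenyl member the barrier in a conductor-like polarizable continuum model of acetonitrile is 18.3 kcal/mol, for the ethyl member it is 14.9 kcal/mol; between the two lies a gap of 3.4 kcal/mol, the ethyl member being the lower.

The change from the gas phase to the conductor-like model of acetonitrile moves the 3,5-difluorophenyl member's barrier by +1.5 kcal/mol and the ethyl member's by +1.6 kcal/mol; the ethyl member's barrier less the 3,5-difluorophenyl member's makes a gap of -3.5 kcal/mol before the change and of -3.4 kcal/mol after, a move of 0.1 kcal/mol.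

With 192 pairs of 189 reactions of this class counted, a barrier's move has a median size of 1.3 kcal/mol, a gap's move one of 0.3 kcal/mol, and eight of ten gaps move by no more than 0.7 kcal/mol; taken over the 103 pairs whose gap is called in the gas phase: the same order in the conductor-like model of acetonitrile in 79, the other order in none, too close to call in 24; this pair is one of those counted.

Where a further pair of the class comes in, take the gap in the gas phase as the estimate of the gap in the conductor-like model of acetonitrile, usually to within 0.7 kcal/mol; a barrier by itself moves by 1.3 kcal/mol in the median, at least twice as far as a gap (0.3 kcal/mol); these numbers are on the change of medium alone, not on how true the continuum model is.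

The gap of this pair moves by 0.1 kcal/mol, which lies within the 0.7 kcal/mol that covers eight cases of ten; and the order stands: the lower barrier is the ethyl member's in the gas phase and in the conductor-like model of acetonitrile.

How often such an estimate holds was counted on some computed cases of the class; for further cases it may hold less often.

With the geometries unchanged, a better level, ωB97M-V/def2-TZVP, gives gas-phase barriers of 29.5 kcal/mol for the 3,5-difluorophenyl member and 25.0 kcal/mol for the ethyl member.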